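`C[CH:1](C)/[C:9]([OH:6])=[CH:5]/C(N)=O`

An isopropyl group, attached through C1, and the hydroxyl oxygen O6 sit on C9, while C5, joined to C9 by a double bond, carries one hydrogen and a carboxamide group: `C[CH:1](C)/[C:9]([OH:6])=[CH:5]/C(N)=O>>[H]/[O+:6]=[C-:9]\[CH:5](C(N)=O)[CH:1](C)C`. A carbon-carbon bond forms, a carbon-carbon bond breaks, a carbon-oxygen single bond becomes a double bond and a carbon-carbon double bond becomes a single bond: this step and the other members of its class, steps that start from one molecule, taken from a public data set and computed anew, share this pattern of bonds. The sorting looks at the changing bonds and at which of them share an atom, at nothing beyond in the molecule; the members hold up to 10 non-hydrogen atoms.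

What kind of molecule is the reactant? It is a neutral open-chain enol with no ring, and C1 bears two methyl groups and one hydrogen. C1 and C5 are not bonded to each other. Each is bonded to C9, and the two stand one atom apart.

Which bonds change? The isopropyl group passes from C9 to the neighbouring carbon, C5: C1-C9 breaks and C1-C5 is the new bond. In the same step, C9-O6 rises to a double bond and C9-C5 drops to a single bond.

Which atoms make up the ring at the saddle point? C1, C5 and C9 form a three-membered ring there, and O6 lies outside it.

What is new in the product? C5 now has four single bonds: to C1, to C9, to its hydrogen and to the carbonyl carbon of the carboxamide group. C9 has just two neighbours, O6 and C5, and bears a formal negative charge. O6, with its hydrogen, bears a formal positive charge.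

The geometries come from B3LYP-D3(BJ)/def2-SVP; the barriers, electronic energies in the gas phase, count from the minimum at the reactant end of the path. -1.0 kcal/mol: by so much this step's barrier moves from M06-2X/def2-TZVP, 95.3 kcal/mol, to ωB97M-V/def2-TZVP, 94.3 kcal/mol. The 73 steps of its class computed alike show -1.0 kcal/mol in the median for that change, eight of ten between -1.7 kcal/mol and 0.0 kcal/mol: this step lies inside that span. Take the barrier at M06-2X/def2-TZVP of a next step computed alike and add the median of its class; the barrier at ωB97M-V/def2-TZVP should lie within 1.0 kcal/mol of that: it held in eight of ten or more of these steps. If nothing is added, this step's barrier at M06-2X/def2-TZVP is 1.0 kcal/mol off the one at ωB97M-V/def2-TZVP; adding the median gives 94.3 kcal/mol and leaves 0.0 kcal/mol: within the allowance. This step is one of the 73 steps counted.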